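The reacting atoms carry unlike neighbours in the drawing, `COc1ccc([N:6]=[N+:8]=[N-:9])cc1.CO[C:5]#[CH:3]>>COc1ccc(-[n:6]2[n:8][n:9][cH:3][c:5]2OC)cc1`: N6 bears the methoxyphenyl ring, N9 stands bare at the end of the nitrogen chain, C5 bears a methoxy group through its oxygen, and C3 bears a hydrogen. As drawn, from left to right, this step is a 1,3-dipolar cycloaddition of an azide to an alkyne. Partner A is `COc1ccc([N:6]=[N+:8]=[N-:9])cc1`, which bears N6, N8 and N9, and partner B is `[CH:3]#[C:5]OC`, which bears C3 and C5. Two new bonds have to form, N6-C5 and N9-C3, and the three nitrogens and two carbons end up in one ring. Each partner thus offers two unlike ends. How long are the new bonds at the transition state? Does one of them run ahead of the other? Which partner gives electrons, and what does it cost to bend each one into shape?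

The reacting atoms form a ring of five atoms at the transition state, with lengths of 2.17 Å for N6-C5 and 2.22 Å for N9-C3 at the transition state. The motion across this point appears as a single imaginary frequency of 417i cm-1, and of the stretching of the two forming bonds in the imaginary mode, N9-C3 makes up 65%. How far has each bond come? Bond orders are Wiberg bond orders in the IAO basis and charges are IAO charges, at B3LYP-D3(BJ)/def2-SVP. In these terms, the calculation has a bond order of 0.25 for N6-C5 at the transition state and a bond order of 0.28 for N9-C3, while the bonds inside the partners stand at a bond order of 1.43 for N6-N8, a bond order of 2.14 for N8-N9 and a bond order of 2.45 for C5-C3. N6-C5 has made 21% of its change in bond order, and N9-C3 has made 21% of its change in bond order. N9-C3 and N6-C5 are about equally far along at the transition state. Along the path N9-C3 and N6-C5 change together, and along the path the bonds change in one stage. The saddle point is early.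

Which way can electrons go? The frontier orbitals offer one measure: the gap from the HOMO of partner A to the LUMO of partner B at B3LYP-D3(BJ)/def2-SVP, 7.1 eV, is larger than the gap from the HOMO of partner B to the LUMO of partner A at B3LYP-D3(BJ)/def2-SVP, 5.7 eV.

The energies come next. Unless something else is named, an energy here is an electronic energy at ωB97M-V/def2-TZVP on geometries from B3LYP-D3(BJ)/def2-SVP in the gas phase and a barrier is counted from the separated molecules. For the bending of the partners, the calculation finds that the electronic distortion energy of partner A at B3LYP-D3(BJ)/def2-SVP in the gas phase, 17.3 kcal/mol, is larger than that of partner B, 8.5 kcal/mol. Against this cost stands an electronic interaction energy of -12.9 kcal/mol between the two distorted partners at the transition state at B3LYP-D3(BJ)/def2-SVP in the gas phase. How high is the barrier, then? The calculation gives an 18.3 kcal/mol barrier at ωB97M-V/def2-TZVP//B3LYP-D3(BJ)/def2-SVP in the gas phase, in electronic energy, above the separated molecules. Where does the step end? It closes with a -78.5 kcal/mol reaction energy at ωB97M-V/def2-TZVP//B3LYP-D3(BJ)/def2-SVP in the gas phase, in electronic energy, between the separate, relaxed molecules of the two sides.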